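Which bonds have to be made and broken among the labelled atoms? Read them off this drawing: `C=C/[CH:2]=[N+:8](/C)[O-:9].CCS(=O)(=O)[C:1]#[N:4]>>C=C[C@H:2]1[N:8](C)[O:9][C:1](S(=O)(=O)CC)=[N:4]1`. The step drawn here, read from left to right, is a 1,3-dipolar cycloaddition of a nitrone to a cyano group. You need two new bonds: C2-N4 forms and O9-C1 forms. What breaks? As drawn, no bond breaks; C2-N8 drops to a single bond, and N4-C1 drops from a triple to a double bond. Now look at the nitrone. C2 carries one hydrogen and a vinyl group, and it is double-bonded to N8. N8 bears a methyl group and the formal positive charge, while O9, bonded to N8 alone, bears the formal negative charge. And the other molecule? It is ethanesulfonyl cyanide: C1 is bonded to the sulfur of the ethylsulfonyl group and by a triple bond to N4, a terminal nitrogen. In the product, C2, N8, O9, C1 and N4 make a five-membered ring, and neither formal charge remains. C2 has four different neighbours there: hydrogen, the vinyl group, N8 and N4, and the drawing fixes one configuration at that carbon. Every structure stays as optimised in the gas phase; a solvent model changes the energy alone; all barriers rest on electronic energies from B3LYP-D3(BJ)/def2-SVP; every barrier is taken from the separated molecules. This step has a barrier of 3.1 kcal/mol in the gas phase and one of 4.0 kcal/mol in a conductor-like polarizable continuum model of toluene: the change of medium shifts the barrier by +0.9 kcal/mol. Across the 56 steps counted in this class, the shift of the barrier has +2.2 kcal/mol as its median and +0.9 kcal/mol to +3.3 kcal/mol as the span of eight in ten; this step belongs to those counted and lies at the lower edge of that span. For a further step that belongs to this class, its barrier in the gas phase plus 2.2 kcal/mol stands for the one in the conductor-like model of toluene; the margin that goes with the estimate is 1.3 kcal/mol, the span's greatest distance from the median; the margin takes up the spread of the shift: how near a continuum model comes to a real solvent is another matter; more than half of the median shift is margin here (1.3 kcal/mol of 2.2 kcal/mol): the direction carries to a further step, the size much less so. With this step's own numbers the rule reads 3.1 kcal/mol plus 2.2 kcal/mol, or 5.3 kcal/mol, while the conductor-like model of toluene gives 4.0 kcal/mol; the two lie 1.3 kcal/mol apart, inside the margin; with nothing added the gap would be 0.9 kcal/mol: on this step the rule does worse than leaving the barrier as it is.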